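`C[C@@H:1]([OH:9])[CH2:7][CH2:8]C=O`

Three bonds have to break and one has to form. C1-C7 breaks, O9-H9 breaks, C8-H8 breaks, and H9-H8 forms. The starting material is `C[C@@H](O)CCC=O`, drawn with labels as `C[C@@H:1]([OH:9])[CH2:7][CH2:8]C=O`. C1 is the carbinol carbon and carries the hydroxyl group O9-H9. C7 is the methylene next to it. C8 is the methylene beside the aldehyde group, and H8 is one of its hydrogens.

Follow the cuts through the drawing. Once the link between C1 and C7 is gone, the chain falls into two carbon fragments. C1-O9 rises to a double bond, which leaves `CC=O`. C7-C8 rises to a double bond, which leaves `C=CC=O`. The two hydrogens that were released pair up as `[H][H]`. So one molecule becomes three.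

At the saddle point the reacting atoms form a ring of six atoms: C1, O9, H9, H8, C8 and C7.

How high is the climb for a step that cuts three bonds and makes one new bond plus two double bonds? And how much does the answer move when the same structures are scored by another method? A word on conventions comes before any energy: the level is B3LYP-D3(BJ)/def2-SVP in the gas phase and the energies are given in electronic energy, unless something else is named; a barrier is counted from the minimum at the reactant end of the path.

For the geometry's own level the calculation gives a barrier of 81.3 kcal/mol in electronic energy above the minimum at the reactant end of the path at B3LYP-D3(BJ)/def2-SVP in the gas phase. Between the two ends it gives a reaction energy of 43.7 kcal/mol in electronic energy between the minima at the two ends of the path at B3LYP-D3(BJ)/def2-SVP in the gas phase.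

Next comes the same functional with its correction term taken off. Here the calculation gives a barrier of 83.2 kcal/mol in electronic energy above the minimum at the reactant end of the path at B3LYP/def2-SVP//B3LYP-D3(BJ)/def2-SVP in the gas phase. By the calculation, going from B3LYP-D3(BJ)/def2-SVP to B3LYP/def2-SVP//B3LYP-D3(BJ)/def2-SVP, in electronic energy in the gas phase, raises the barrier, counted from the minimum at the reactant end of the path, by 1.9 kcal/mol. The two ends are then separated by a reaction energy of 41.6 kcal/mol in electronic energy between the minima at the two ends of the path at B3LYP/def2-SVP//B3LYP-D3(BJ)/def2-SVP in the gas phase.

Then comes the other functional with the other basis set. The calculation now gives a barrier of 91.5 kcal/mol in electronic energy above the minimum at the reactant end of the path at ωB97M-V/def2-TZVP//B3LYP-D3(BJ)/def2-SVP in the gas phase. For the two ends it gives a reaction energy of 47.4 kcal/mol in electronic energy between the minima at the two ends of the path at ωB97M-V/def2-TZVP//B3LYP-D3(BJ)/def2-SVP in the gas phase. Against the starting level, the calculation finds that going from B3LYP-D3(BJ)/def2-SVP to ωB97M-V/def2-TZVP//B3LYP-D3(BJ)/def2-SVP, in electronic energy in the gas phase, raises the barrier, counted from the minimum at the reactant end of the path, by 10.1 kcal/mol.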